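`CCC[C@@:9]1(C)[CH:2]=[CH:1][C:6]1=O`

How far does the C6-C9 bond have to stretch for the ring to open? You have the step in front of you: `CCC[C@@:9]1(C)[CH:2]=[CH:1][C:6]1=O>>CCC/[C:9](C)=[CH:2]\[CH:1]=[C:6]=O`. The step drawn here, read from left to right, is an electrocyclic ring opening of a cyclobutenone to a vinylketene.

Begin with the left-hand side. The reactant has a ring of four carbons. C6 carries the carbonyl oxygen, C1 and C2 carry one hydrogen each and share the ring double bond, and C9 carries a methyl group and a propyl chain. Now look at the right-hand side. What has happened to the ring? It has become an open chain, and C6 ends up with two double bonds, one to the oxygen and one to C1.

Which bonds have to change? As drawn, one bond breaks, C6-C9, and none forms. The drawing asks for more than that, though. C1-C2 drops to a single bond. C6-C1 rises to a double bond. C2-C9 rises to a double bond. So you have four bonds to watch, and two questions to put to the transition state. How far has the breaking bond gone? And where do its neighbours stand at that point?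

You need one convention for this: the bond orders are of Wiberg's kind, in the IAO basis and the charges are IAO charges, at B3LYP-D3(BJ)/def2-SVP. Start with the breaking bond. The path opens with a C6-C9 distance of 1.58 Å at the reactant end of the path, and the top of the path has a C6-C9 distance of 2.12 Å at the transition state. There you also find a C6-C9 bond order of 0.40. How far along is that? C6-C9 has made 59% of its change in bond order.

And the neighbours? The calculation has a C6-C1 bond order of 1.35, a C2-C9 bond order of 1.32 and a C1-C2 bond order of 1.42. Does charge pile up at the two ends of the breaking bond? C6 has 0.37 e on C6 at the reactant end of the path and 0.38 e on C6 at the transition state. C9 has -0.01 e on C9 at the reactant end of the path and -0.04 e on C9 at the transition state.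

Where does this saddle point lie between reactant and product? The transition state is central. Does anything stop along the way? The path runs in one stage.

Now for the energy, and here are its terms: the setting, unless another is named: free energy (low modes after Grimme, 1 M), M06-2X/def2-TZVP//B3LYP-D3(BJ)/def2-SVP, the gas phase; a barrier is measured from the reactant at its lowest located minimum. How high is the climb? The calculation gives a 28.5 kcal/mol barrier at M06-2X/def2-TZVP//B3LYP-D3(BJ)/def2-SVP in the gas phase, in free energy (low modes after Grimme, 1 M), above the reactant at its lowest located minimum. And where does the step end? It ends with a -7.5 kcal/mol reaction energy at M06-2X/def2-TZVP//B3LYP-D3(BJ)/def2-SVP in the gas phase, in free energy (low modes after Grimme, 1 M), between the reactant and the product, each at its lowest located minimum.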